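At the reacting atoms of `C[N+:1](=[CH2:3])[CH2-:6]` stand two methylene carbons, C3 and C6, both bonded to N1, which also bears a methyl group; at those of `c1coc(C[C:9]#[CH:4])n1` stand C4, which carries one hydrogen, and C9, which carries a methylene group linked to an oxazole ring. The step as drawn is `C[N+:1](=[CH2:3])[CH2-:6].c1coc(C[C:9]#[CH:4])n1>>C[N:1]1[CH2:3][CH:4]=[C:9](Cc2ncco2)[CH2:6]1`. The step drawn here, read from left to right, is a 1,3-dipolar cycloaddition of an azomethine ylide to an alkyne. In the ylide, N1 bears a formal positive charge and is double-bonded to C3, and C6 bears a formal negative charge. In the alkyne, C4 and C9 are joined by a triple bond, with C4 at the terminus of the chain. The oxazole ring is attached to the methylene group through its carbon between oxygen and nitrogen. The product, `C[N:1]1[CH2:3][CH:4]=[C:9](Cc2ncco2)[CH2:6]1`, carries no formal charges and contains a five-membered ring of N1, C3, C4, C9 and C6. Two bonds are new on the product side: C3-C4 and C6-C9. No bond is gone. C3-N1 drops to a single bond. C4-C9, triple in the alkyne, is the double bond of the new ring. On that double bond, C4 bears a hydrogen and C9 bears the oxazolylmethyl group. All energies are electronic energies in the gas phase; a reaction energy is the difference between the separate, relaxed molecules of the two sides; both levels are run on one set of geometries, from B3LYP-D3(BJ)/def2-SVP. At B3LYP-D3(BJ)/def2-SVP this step's reaction energy is -88.2 kcal/mol; at ωB97M-V/def2-TZVP it is -89.2 kcal/mol, a shift of -1.0 kcal/mol. Among the 482 steps counted for this class, the same change of level shifts the reaction energy by -3.8 kcal/mol in the median, by -5.5 kcal/mol to -1.4 kcal/mol in eight of ten; this step, one of those counted, lies over that span. With a further step of this class in hand, the estimate of the reaction energy at ωB97M-V/def2-TZVP is the value at B3LYP-D3(BJ)/def2-SVP less 3.8 kcal/mol; the margin is 2.4 kcal/mol, as far as that span reaches from the median; it is the shift's spread that the margin measures: how near either level comes to the true value is another matter. On this step: -88.2 kcal/mol less 3.8 kcal/mol gives -92.0 kcal/mol, against -89.2 kcal/mol at ωB97M-V/def2-TZVP; the difference, 2.8 kcal/mol, is outside the margin.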